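The bonds to make and break can be read off the reaction as drawn: `CC(=O)[C-:2]([N+:7](CC(C)C)=[CH2:1])[C:6](C)=[O:8]>>CC(=O)[C:2]1=[C:6](C)[O:8][CH2:1][N:7]1CC(C)C`. As drawn, from left to right, this step is a ring closure of an acyl azomethine ylide to a 4-oxazoline.

C1-O8 is the new bond, joining the methylene carbon C1 to the carbonyl oxygen O8. No pair of atoms joined on the left comes apart on the right. N7-C1 drops to a single bond. C6-O8 drops to a single bond. C2-C6 rises to a double bond.

On the left stands an open chain with two formal charges. The plus sits on N7, which carries an isobutyl group and is double-bonded to C1. The minus sits on C2, which is bonded to N7 and carries two acetyl groups. One of these acetyl groups holds C6 and O8, with a methyl group on C6; the other stands unlabelled on C2.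

On the right stands a neutral molecule with a five-membered ring of three carbons, one oxygen and one nitrogen. Inside that ring, C1 has two hydrogens and stands between O8 and N7. The methyl group on C6 and the unlabelled acetyl group on C2 lie outside the ring, as does the isobutyl group on N7.

The two levels differ in how the energy is computed, not in the structures: the geometries are those of B3LYP-D3(BJ)/def2-SVP; the energies are electronic, in the gas phase; reaction energies are differences between the reactant and the product, each at its lowest located minimum. This step's reaction energy is -12.4 kcal/mol at B3LYP/def2-SVP and -10.6 kcal/mol at B3LYP-D3(BJ)/def2-SVP; that is a shift of +1.8 kcal/mol. Within the class, over 55 counted steps, the shift has its median at +1.0 kcal/mol; +0.4 kcal/mol to +1.7 kcal/mol holds eight of ten; among those counted, this step lies over that span. For a further step of this class, the class's rule gives that step's reaction energy at B3LYP-D3(BJ)/def2-SVP as the one at B3LYP/def2-SVP plus 1.0 kcal/mol; 0.7 kcal/mol is the margin, as far as that span reaches from the median; such a margin covers the move from one level to the other and says nothing of the error left at the second; a margin of more than half the median (0.7 kcal/mol on 1.0 kcal/mol) leaves the sign of the shift settled in eight cases of ten and its size open between +0.4 kcal/mol and +1.7 kcal/mol: what carries over is which way, not how far. On this step: -12.4 kcal/mol plus 1.0 kcal/mol gives -11.4 kcal/mol; the calculation at B3LYP-D3(BJ)/def2-SVP has -10.6 kcal/mol; the two values lie 0.8 kcal/mol apart, outside the margin; without the median shift the two values lie 1.8 kcal/mol apart.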